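In the reactant `C[C@@H:7]1[N:4]=[N:3][CH2:9][CH:8]=[C:6]1Br`, a six-membered ring, a methyl group and a hydrogen sit on C7, a bromine atom sits on the neighbouring ring carbon C6, and C9 carries two hydrogens. The step as drawn is `C[C@@H:7]1[N:4]=[N:3][CH2:9][CH:8]=[C:6]1Br>>C/[CH:7]=[C:6](/Br)[CH:8]=[CH2:9].[N:4]#[N:3]`. As drawn, from left to right, this step is a retro-Diels-Alder loss of dinitrogen from a 3,6-dihydropyridazine to a diene. The reactant holds a nitrogen-nitrogen double bond between N3 and N4, with C7 attached to N4 and C9 attached to N3, and a carbon-carbon double bond between C6 and C8. The bonds gone on the product side are C7-N4 and C9-N3. N3 and N4 leave as dinitrogen, `N#N`, with a triple bond between them. The other product, `[CH2:9]=[CH:8]/[C:6](Br)=[CH:7]\C`, is an open chain of five carbons: the methyl carbon, C7, C6, C8 and C9. C7-C6 rises to a double bond, C8-C9 rises to a double bond, and C6-C8 drops to a single bond. C9 is now a methylene end, and the bromine on C6 is drawn across the C7-C6 double bond from the methyl group. Both levels are run on one set of geometries, from B3LYP-D3(BJ)/def2-SVP; all energies are electronic energies in the gas phase; a reaction energy is the difference between the separate, relaxed molecules of the two sides. The reaction energy of this step is -31.2 kcal/mol at B3LYP-D3(BJ)/def2-SVP, -37.2 kcal/mol at B3LYP-D3(BJ)/def2-TZVP: a shift of -6.0 kcal/mol. For this class (345 counted steps), the median shift is -6.1 kcal/mol, with eight of ten between -6.6 kcal/mol and -5.5 kcal/mol; this step, one of those counted, lies inside that span. With a further step of this class in hand, the reaction energy at B3LYP-D3(BJ)/def2-TZVP is estimated as the one at B3LYP-D3(BJ)/def2-SVP less 6.1 kcal/mol, with a margin of 0.6 kcal/mol, that span's farthest reach from its median; such a margin covers the move from one level to the other and says nothing of the error left at the second. For this step the rule yields -31.2 kcal/mol less 6.1 kcal/mol, that is -37.3 kcal/mol, where B3LYP-D3(BJ)/def2-TZVP gives -37.2 kcal/mol, a gap of 0.1 kcal/mol, inside the margin.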